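Notes to self on a nitrogen shift. The forecaster could see the two drawn structures, the list of bonds that change, and which method and medium would be used. It could see no energy, no distance and no bond order from the calculation. The step is `N/[N:4]=[C:7](\N)[C:8](=[O:2])[NH:6]O>>N[N:4]([C:7](N)=[C:8]=[O:2])[NH:6]O`.

Reading the drawing. In the reactant `N/[N:4]=[C:7](\N)[C:8](=[O:2])[NH:6]O` the nitrogen N6 carries a hydroxy group and a hydrogen, and it is bonded to the carbonyl carbon C8. C8 is bonded to C7, and C7 is double-bonded to N4, which carries an amino group. In the product `N[C:7](=[C:8]=[O:2])[N:4](N)[NH:6]O` N6 sits on N4. So N6-C8 breaks and N6-N4 forms. C8-C7 rises to a double bond, and C7-N4 drops to a single bond. C8 ends up doubly bonded to both C7 and O2. The atoms N6, C8, C7 and N4 make up the four-membered ring of the transition state, and O2 hangs outside it.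

Now the forecast, kept brief. The forecaster pictured N6 passing across the C8-C7-N4 unit through a four-centre arrangement. It reasoned that a shift of this kind in a closed-shell molecule should be unfavourable by its orbitals and awkward in its geometry. It thought, probably mistakenly, that a nitrogen moving from carbon to nitrogen would find no help from a lone pair (N6 and N4 each carry one that can take part in such a shift). The forecaster judged that the amino group on C7 and the hydroxy group on N6 might soften this somewhat, but it expected the overall picture to stay the same. From this it expected a high barrier, like those it assumed for other one-step heteroatom shifts of this type. The forecaster thought the product should be the poorer structure in energy, and it inferred that the transition state would look like the product. It therefore expected the bond from N6 to C8 to be strongly stretched there, and it expected the new bond from N6 to N4 to be fairly developed.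

On to what the calculation has, geometry to start with. Along the way along the path the bonds change in one stage. For the breaking bond the optimised reactant has an N6-C8 distance of 1.35 Å at the reactant end of the path, and the saddle point has an N6-C8 distance of 1.56 Å at the transition state. For this bond, the forecast of 2.00 Å for N6-C8 came out 0.44 Å too long. The forming bond shows an N6-N4 distance of 1.71 Å, on its way to an N6-N4 distance of 1.40 Å at the product end of the path. The blind forecast of 1.85 Å for N6-N4 at the transition state came out 0.14 Å too long, which counts as a hit.

Next question: how far have the bonds come at the saddle point? A convention for this: by bond order is meant the Wiberg bond order in the IAO basis, by charge the IAO charge, at B3LYP-D3(BJ)/def2-SVP. In these terms N6-N4 stands at 66% of its change in bond order at the transition state, and N6-C8 stands at 42% of its change in bond order. The calculation finds that on average the two forming and breaking bonds stand at 54% of their change in bond order. The other ring bonds carry a C8-C7 bond order of 1.43 and a C7-N4 bond order of 0.97. As to where the saddle point lies along the path, the blind forecast that the transition state would be late does not hold: this is a central transition state.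

Last question: how high is the climb? Convention for the energies: barriers are counted from the minimum at the reactant end of the path; unless something else is named they are given in electronic energy, in the gas phase, at ωB97M-V/def2-TZVP//B3LYP-D3(BJ)/def2-SVP. The end point of the path lies at a 65.5 kcal/mol reaction energy in electronic energy between the minima at the two ends of the path at ωB97M-V/def2-TZVP//B3LYP-D3(BJ)/def2-SVP in the gas phase. With three functionals to check against each other, on the geometries optimised at B3LYP-D3(BJ)/def2-SVP, the saddle point's and those of the minima on both sides, the barrier in electronic energy above the minimum at the reactant end of the path in the gas phase comes to 79.9 kcal/mol at B3LYP-D3(BJ)/def2-SVP, 80.8 kcal/mol at M06-2X/def2-TZVP and 79.3 kcal/mol at ωB97M-V/def2-TZVP. On the height, the blind forecast of 46.0 kcal/mol for the barrier in electronic energy above the minimum at the reactant end of the path at ωB97M-V/def2-TZVP//B3LYP-D3(BJ)/def2-SVP in the gas phase came out 33.3 kcal/mol too low.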